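`N#CC[N:2]=[N+:1]=[N-:6].CC/[CH:7]=[CH:8]\C>>CC[C@H:7]1[N:6]=[N:1][N:2](CC#N)[C@H:8]1C`

`N#CC[N:2]=[N+:1]=[N-:6].C/[CH:8]=[CH:7]\C#N>>C[C@@H:8]1[N:2](CC#N)[N:1]=[N:6][C@@H:7]1C#N`

Each of the two reactions drawn here, read from left to right, is a 1,3-dipolar cycloaddition of an azide to an alkene.

Two things stay the same in both reactions: the azide, whose three nitrogen atoms run N2, N1, N6 with a cyanomethyl group on N2, and the methyl group on C8 of the alkene. Each alkene is an open chain with one double bond, C8-C7, and each of these two carbons carries one hydrogen and one substituent. In the ethyl member, C7 carries an ethyl group; in the cyano member, C7 carries a cyano group. This is the one group changed between the two, and it sits directly on an atom that gains a bond. The bond changes are alike for both members. Two bonds form: N2-C8 and N6-C7. C8-C7 drops to a single bond, and N2-N1 drops to a single bond. In each product, C7, N6, N1, N2 and C8 make up a five-membered ring, with a double bond drawn between N1 and N6. N2 keeps the cyanomethyl group and C8 the methyl group. C7 bears the ethyl group in the product of the ethyl member and the cyano group in the product of the cyano member.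

Both kinds of energy rest on the geometries computed at B3LYP-D3(BJ)/def2-SVP, and the harmonic frequencies are computed there too; both members' barriers are counted from the separated molecules; the barriers are given at B3LYP-D3(BJ)/def2-SVP, in the gas phase, all of them; no lower barrier is named where the two lie within 1.0 kcal/mol; 298.15 K and 1 atm, ideal gas, are the conditions of the free energies; at the saddle point the two molecules move as one: of two molecules' translation and rotation only one molecule's is left, and the free energy counts that loss where the electronic energy does not.

In electronic energy, the ethyl member has a barrier of 11.4 kcal/mol and the cyano member one of 13.5 kcal/mol: the two lie 2.1 kcal/mol apart, and the ethyl member has the lower barrier.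

For the ethyl member the barrier in free energy is 25.6 kcal/mol, for the cyano member it is 27.3 kcal/mol: the ethyl member has the lower barrier, by 1.7 kcal/mol.

Going from electronic energy to free energy, the barrier of the ethyl member moves by +14.2 kcal/mol, that of the cyano member by +13.8 kcal/mol; the gap between the two, counted as the cyano member's barrier less the ethyl member's, changes from +2.1 kcal/mol to +1.7 kcal/mol, by 0.4 kcal/mol.

With 490 pairs of 505 reactions of this class counted, by size, the median move is 13.8 kcal/mol for a barrier and 0.5 kcal/mol for a gap, and eight gaps of ten move by 1.0 kcal/mol or less; among the 278 pairs with a called gap in electronic energy the order is the same in free energy for 222, the other way round for none and too close to call for 56; this pair is among those counted.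

Turning to a further pair of the class, the gap in electronic energy carries over to free energy as it is, within 1.0 kcal/mol in eight cases of ten; a barrier by itself moves by 13.8 kcal/mol in the median, at least twice as far as a gap (0.5 kcal/mol); these numbers leave aside how near the harmonic treatment comes to the truth.

Here the gap moves by 0.4 kcal/mol, which is within the allowance of 1.0 kcal/mol; the pair's order holds: the ethyl member has the lower barrier in electronic energy and in free energy.

How often such an estimate holds was counted on some computed cases of the class; for further cases it may hold less often.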